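Bonds to make and break, by label, start from the drawing: `CC(C)C/[C:2](=[N:9]\C)[N:8]=[N+:1]=[N-:3]>>CC(C)C[c:2]1[n:9](C)[n:3][n:1][n:8]1`. The step drawn here, read from left to right, is an azide-tetrazole ring closure. N9-N3 is the one new bond to make. Nothing is drawn as broken outright: C2-N8, N9-C2, N8-N1 and N1-N3 all remain between the same atoms and change in order.

The reactant is an open-chain molecule built around C2. This carbon carries an isobutyl group, a double bond to N9 and a single bond to N8. N9 carries a methyl group as its one substituent. N8 is the inner nitrogen of the azide group, and the azide runs on through N1 to the end atom N3. As drawn, N1 bears the formal positive charge and N3 the formal negative charge. N1-N3 is drawn as a double bond. Read along the connections, N9, C2, N8, N1 and N3 make an unbroken chain of five atoms, with N9 at one end and N3 at the other. N3 has N1 as its one neighbour.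

The new bond N9-N3 joins the two ends of that chain, so a five-membered ring closes. C2-N8, single in the reactant, gains double-bond character. The product is a tetrazole, a ring of one carbon, C2, and four nitrogens, N9, N3, N1 and N8, drawn with formal charges on none of its atoms. C2 now bears the isobutyl group as its one substituent outside the ring, and N9 bears the methyl group, so the two groups stand on neighbouring ring atoms.

The geometries come from B3LYP-D3(BJ)/def2-SVP; the barriers, electronic energies in the gas phase, count from the reactant at its lowest located minimum. The barrier of this step: 13.8 kcal/mol at B3LYP-D3(BJ)/def2-SVP; 14.0 kcal/mol at ωB97M-V/def2-TZVP; the move, +0.2 kcal/mol. The class's own record, 355 steps computed alike: a median move of -0.4 kcal/mol, eight of ten from -1.0 kcal/mol to +0.8 kcal/mol: this step lies inside that span. A small median move, -0.4 kcal/mol: on a next step of this class computed alike allow for 1.2 kcal/mol around the barrier at B3LYP-D3(BJ)/def2-SVP with the median added: so near the sum came to the barrier at ωB97M-V/def2-TZVP in eight of ten or more of these steps. This step's own sum, 13.4 kcal/mol, misses its barrier at ωB97M-V/def2-TZVP by 0.6 kcal/mol: within the allowance.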